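`[CuH:1]<-1(<-[P](C)(C)C)(<-[CH2:4]=[CH:3]1CO/N=C1/C(c2c[nH]c3c(cccc23)C)=Nc2c(C)cccc21)<-[P](C)(C)C`

A: Start with what stays the same: the fused ring systems, each with its methyl group, and the oxygen-nitrogen link in the chain on C3 come through the step untouched.

B: Then here is the step: `[CuH:1]<-1(<-[P](C)(C)C)(<-[CH2:4]=[CH:3]1CO/N=C1/C(c2c[nH]c3c(cccc23)C)=Nc2c(C)cccc21)<-[P](C)(C)C>>[Cu:1]([CH2:4][CH2:3]CO/N=C1/C(=Nc2c1cccc2C)c1c2cccc(c2[nH]c1)C)(<-[P](C)(C)C)<-[P](C)(C)C`.

A: The step is the shift of a hydride from copper to the inner carbon of a bound alkene.

B: What sits on the metal?

A: At the start Cu1 holds two trimethylphosphine ligands, alongside H1 and the side-on hold of C3-C4.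

B: And what moves?

A: As drawn, C3-H1 forms, Cu1-H1 and Cu1-C3 break, and C3-C4 drops from a double to a single bond. In the end drawing, Cu1 holds C4 by an ordinary single bond, and C3 carries the former H1 beside its chain.

B: Who chose the carbon that takes the hydrogen?

A: The direction of addition was set by the drawing and not found by the calculation, and the direction that puts Cu1 on C3 is not part of this account.

B: Does the hydride have other targets, such as the carbon-nitrogen double bonds?

A: Whether the hydride would take another group of the molecule first was not examined.

B: And which spin state applies?

A: All three points were treated with paired spins, as a singlet.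

B: On to the figures, then.

A: The origin of both geometries and energies is OrbMol v2, a neural network potential; it was trained to reproduce ωB97M-V/def2-TZVPD, and a small network, taught at that level on copper hydride insertions that leave copper on the inner carbon and on like steps at other metals, but on none that leave copper on the end carbon, corrected both geometries and energies.

B: How far has the new bond come?

A: At the saddle point C3-H1 comes to 1.67 Å.

B: And the bonds to copper?

A: At the start Cu1-H1 is 1.58 Å, at the saddle point 1.60 Å. At the start Cu1-C3 is 2.17 Å, at the saddle point 2.10 Å.

B: What of the bond between the alkene carbons?

A: C3-C4 runs from 1.36 Å at the start to 1.42 Å in the transition state.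

B: And the shape at the far side of the step?

A: Bond lengths at the end are left out, as too few were checked.

B: Now the climb.

A: Energies are gas-phase electronic energy, measured from the starting minimum.

B: The path passes through a saddle point 5.4 kcal/mol above the start.

A: The barrier belongs to a single starting conformer.

B: And where does the path finish?

A: The second minimum sits 24.0 kcal/mol below the first, which leaves a barrier that comes to 29.4 kcal/mol for the way back.

B: Is anything missing from those energies?

A: Electronic energies contain no zero-point energy, and a hydrogen moves in this step.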